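`C[C:9](=[O:6])[O:1][C:3]1([CH3:4])CCCC1`

We start at C3, a carbon in a ring of five carbons. It carries the ester oxygen O1 and the methyl carbon C4, and H4 is one of the hydrogens on C4. O1 is bonded to the carbonyl carbon C9, and O6 is the carbonyl oxygen on C9. Here is what we have on the board: `C[C:9](=[O:6])[O:1][C:3]1([CH3:4])CCCC1>>C[C:9]([OH:6])=[O:1].C1CC[C:3](=[CH2:4])C1`.

The step drawn here, read from left to right, is an ester pyrolysis (syn elimination of an acid from a carboxylic or carbonic ester).

Reading the two sides, H4-O6 forms, while H4-C4 and C3-O1 break. C4-C3 rises to a double bond, O1-C9 rises to a double bond and C9-O6 drops to a single bond. H4, C4, C3, O1, C9 and O6 make up the ring of six atoms at the transition state.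

How high should this climb be from the structures alone? The forecaster reasoned that a tertiary ester should eliminate readily. It reasoned that C3 would take on positive character as its bond to oxygen broke. It expected the two ring carbons and the methyl group to stabilize that charge. It thought a methyl hydrogen would be slightly harder to transfer. It judged that three available hydrogens and the tertiary carbon should outweigh that. It expected a barrier below that of a primary ester.

And the overall energy? The forecaster reasoned that a pi bond between the carbons and a new hydroxyl would replace the two single bonds lost. It expected the exocyclic double bond to be a little less stable than an internal one. It concluded that the electronic reaction energy should be endothermic.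

Now we turn to the calculation. Unless something else is named, an energy here is an electronic energy at ωB97M-V/def2-TZVP on geometries from B3LYP-D3(BJ)/def2-SVP in the gas phase, and a barrier is counted from the reactant at its lowest located minimum.

The saddle point stands at a 44.9 kcal/mol barrier in electronic energy above the reactant at its lowest located minimum at ωB97M-V/def2-TZVP//B3LYP-D3(BJ)/def2-SVP in the gas phase. Staying with this number, the blind forecast of 42.0 kcal/mol for the barrier in electronic energy above the reactant at its lowest located minimum at ωB97M-V/def2-TZVP//B3LYP-D3(BJ)/def2-SVP in the gas phase came out 2.9 kcal/mol too low.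

We walk through the kinds of energy from here. Next comes a 40.5 kcal/mol barrier in electronic energy with zero-point energy above the reactant at its lowest located minimum at ωB97M-V/def2-TZVP//B3LYP-D3(BJ)/def2-SVP in the gas phase. Going from electronic energy to electronic energy with zero-point energy at B3LYP-D3(BJ)/def2-SVP in the gas phase lowers the barrier, counted from the reactant at its lowest located minimum, by 4.4 kcal/mol.

The enthalpy of activation is the difference in heat content between the saddle point and the reactant, with the vibrational, rotational and translational energy and the pressure-volume term included.

For that quantity we write down a 40.5 kcal/mol barrier in enthalpy above the reactant at its lowest located minimum at ωB97M-V/def2-TZVP//B3LYP-D3(BJ)/def2-SVP in the gas phase. The next entry on the board is a 40.3 kcal/mol barrier in free energy (harmonic, 1 atm) above the reactant at its lowest located minimum at ωB97M-V/def2-TZVP//B3LYP-D3(BJ)/def2-SVP in the gas phase. Going from electronic energy to free energy (harmonic, 1 atm) at B3LYP-D3(BJ)/def2-SVP in the gas phase lowers the barrier, counted from the reactant at its lowest located minimum, by 4.6 kcal/mol. Changing the standard state, we have a 40.3 kcal/mol barrier in free energy (harmonic, 1 M) above the reactant at its lowest located minimum at ωB97M-V/def2-TZVP//B3LYP-D3(BJ)/def2-SVP in the gas phase. Treating the low modes after Grimme, we note a 40.6 kcal/mol barrier in free energy (low modes after Grimme, 1 atm) above the reactant at its lowest located minimum at ωB97M-V/def2-TZVP//B3LYP-D3(BJ)/def2-SVP in the gas phase. The same treatment at the other standard state brings a 40.6 kcal/mol barrier in free energy (low modes after Grimme, 1 M) above the reactant at its lowest located minimum at ωB97M-V/def2-TZVP//B3LYP-D3(BJ)/def2-SVP in the gas phase.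

Now we keep the geometries and change the level. The barrier in electronic energy above the reactant at its lowest located minimum in the gas phase, always with the saddle point and the minima on both sides as optimised at B3LYP-D3(BJ)/def2-SVP, comes to 40.1 kcal/mol at B3LYP-D3(BJ)/def2-SVP, 41.9 kcal/mol at B3LYP-D3(BJ)/6-31G(d), 51.6 kcal/mol at M06-2X/6-31G(d), 41.5 kcal/mol at PBE0-D3(BJ)/def2-TZVP and 44.9 kcal/mol at ωB97M-V/def2-TZVP.

We take the shifts one at a time, each against the level of the geometries. In electronic energy in the gas phase, the change from B3LYP-D3(BJ)/def2-SVP to B3LYP-D3(BJ)/6-31G(d)//B3LYP-D3(BJ)/def2-SVP raises the barrier, counted from the reactant at its lowest located minimum, by 1.8 kcal/mol. In electronic energy in the gas phase, the change from B3LYP-D3(BJ)/def2-SVP to M06-2X/6-31G(d)//B3LYP-D3(BJ)/def2-SVP raises the barrier, counted from the reactant at its lowest located minimum, by 11.5 kcal/mol. In electronic energy in the gas phase, the change from B3LYP-D3(BJ)/def2-SVP to PBE0-D3(BJ)/def2-TZVP//B3LYP-D3(BJ)/def2-SVP raises the barrier, counted from the reactant at its lowest located minimum, by 1.4 kcal/mol.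

Where does the step lead? The path closes with a reaction energy in electronic energy between the minima at the two ends of the path at ωB97M-V/def2-TZVP//B3LYP-D3(BJ)/def2-SVP in the gas phase that comes to 12.0 kcal/mol. We also note a reaction energy in electronic energy between the minima at the two ends of the path at B3LYP-D3(BJ)/def2-SVP in the gas phase that comes to 11.0 kcal/mol. The products stand at a reaction energy in electronic energy between the separate, relaxed molecules of the two sides at ωB97M-V/def2-TZVP//B3LYP-D3(BJ)/def2-SVP in the gas phase that comes to 19.2 kcal/mol. The blind forecast of 10.0 kcal/mol for the reaction energy in electronic energy between the separate, relaxed molecules of the two sides at ωB97M-V/def2-TZVP//B3LYP-D3(BJ)/def2-SVP in the gas phase came out 9.2 kcal/mol too low.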